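Start with what is drawn, and ask what can be claimed from it. In `Cl[c:8]1[cH:5][cH:7][cH:1]o1` the ring oxygen is flanked by C8 and C1. C8 carries the chlorine and C1 a hydrogen, while C5 and C7 complete the ring of five atoms. In `[CH2:6]=[C:3](C)C=O` C3 carries a methyl group and the aldehyde group, and C6 is a methylene end.

What has to happen? The diene ends C8 and C1 must each bond to one carbon of C3-C6. Two bonds form in every path. C5-C7 rises to a double bond, while C8-C5, C7-C1 and C3-C6 each drop to a single bond.

Which carbon goes to which end? The meta paths form C8-C6 and C1-C3, as in `Cl[c:8]1o[cH:1][cH:7][cH:5]1.C[C:3](C=O)=[CH2:6]>>C[C@:3]1(C=O)[C@@H:1]2O[C@@:8](Cl)([CH:5]=[CH:7]2)[CH2:6]1`. The ortho paths form C8-C3 and C1-C6, as in `Cl[c:8]1o[cH:1][cH:7][cH:5]1.C[C:3](C=O)=[CH2:6]>>C[C@:3]1(C=O)[C@@:8]2(Cl)O[C@H:1]([CH:7]=[CH:5]2)[CH2:6]1`. Each pairing comes as an endo and an exo path, and in all four transition states the aldehyde carbonyl group is s-cis to the C3-C6 double bond, with the reacting atoms in a ring of six atoms.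

Can the structures alone rank these four? The forecaster reasoned that the ortho paths would gather the chlorine, the methyl group and the aldehyde group around one new bond. The forecaster reasoned that the meta paths would avoid this by joining C3 to the unsubstituted C1 and the chlorinated C8 to the small C6. The forecaster expected that both meta paths would lie below both ortho paths. The forecaster thought that the aldehyde group would gain little by lying endo. The forecaster expected that exo would come below endo within each pairing. The forecaster reasoned that the endo ortho path would be the worst of the four because the aldehyde oxygen would be forced close to the chlorine.

What follows is electronic energy at ωB97M-V/def2-TZVP on geometries from B3LYP-D3(BJ)/def2-SVP in the gas phase wherever nothing else is named, with each barrier counted from the separated molecules. The blind forecast that the barriers would rise in the order the exo meta path, the endo meta path, the exo ortho path and the endo ortho path does not hold: in rising order of the barrier in electronic energy above the separated molecules at ωB97M-V/def2-TZVP//B3LYP-D3(BJ)/def2-SVP in the gas phase: the endo ortho path, 20.0 kcal/mol, and the endo meta path, 20.8 kcal/mol, about the same; the exo meta path, 22.1 kcal/mol, and the exo ortho path, 22.6 kcal/mol, about the same.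

How far apart do the two endo paths stand? The barrier in electronic energy above the separated molecules at ωB97M-V/def2-TZVP//B3LYP-D3(BJ)/def2-SVP in the gas phase of the endo meta path and that of the endo ortho path lie 0.8 kcal/mol apart, which counts as about the same. The endo ortho path and the endo meta path lie too close to name a winner.

And how wide is the whole spread? The four paths span a range of 2.6 kcal/mol between the lowest and the highest value of the barrier in electronic energy above the separated molecules at ωB97M-V/def2-TZVP//B3LYP-D3(BJ)/def2-SVP in the gas phase in the series. Set beside the exo meta path, the barrier in electronic energy above the separated molecules at ωB97M-V/def2-TZVP//B3LYP-D3(BJ)/def2-SVP in the gas phase of the endo ortho path lies 2.1 kcal/mol below that of the exo meta path. Within the ortho pairing, the barrier in electronic energy above the separated molecules at ωB97M-V/def2-TZVP//B3LYP-D3(BJ)/def2-SVP in the gas phase of the exo ortho path lies 2.6 kcal/mol above that of the endo ortho path.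

What do the four transition states look like, one at a time? The bond orders are of Wiberg's kind, in the IAO basis, at B3LYP-D3(BJ)/def2-SVP. For the endo meta path, the optimised structure has C8-C6 at 1.93 Å and C1-C3 at 2.50 Å at the transition state of the endo meta path. C8-C6 is further along than C1-C3 at the transition state of the endo meta path. Here on average the two forming bonds stand at 41% of their change in bond order at the transition state of the endo meta path, and the transition state of the endo meta path is central.

Does the other pairing look alike? The exo ortho path shows C8-C3 at 2.60 Å and C1-C6 at 1.89 Å at the transition state of the exo ortho path. C1-C6 is further along than C8-C3 at the transition state of the exo ortho path. In this structure on average the two forming bonds stand at 40% of their change in bond order at the transition state of the exo ortho path, and the transition state of the exo ortho path is central.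

Does the exo partner of the endo meta path repeat its geometry? The calculation places C8-C6 at 1.93 Å and C1-C3 at 2.49 Å at the transition state of the exo meta path. At the transition state of the exo meta path, C1-C3 is less advanced than C8-C6. For this path on average the two forming bonds stand at 41% of their change in bond order at the transition state of the exo meta path, and the transition state of the exo meta path is central.

That leaves the endo ortho path, with C8-C3 at 2.73 Å and C1-C6 at 1.87 Å at the transition state of the endo ortho path. At the transition state of the endo ortho path, C8-C3 is less advanced than C1-C6. Again the progress has to be asked for: on average the two forming bonds stand at 38% of their change in bond order at the transition state of the endo ortho path, and the transition state of the endo ortho path is early.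

How evenly do the two new bonds share the work in each path? In rising order of the synchronicity at the transition state: the endo ortho path, 0.44; the exo ortho path, 0.54; the endo meta path, 0.63, and the exo meta path, 0.65, about the same.

One question remains, on the products of the four paths. In rising order of the reaction energy in electronic energy between the separate, relaxed molecules of the two sides at ωB97M-V/def2-TZVP//B3LYP-D3(BJ)/def2-SVP in the gas phase: the exo ortho path, -14.0 kcal/mol, and the exo meta path, -13.8 kcal/mol, and the endo ortho path, -13.4 kcal/mol, and the endo meta path, -13.1 kcal/mol, about the same.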